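We begin with the bonds that form and break, and we chalk up the step: `CCSc1ccc(-c2ccccn2)c2c1[C:1](=[O:6])CCC2.[IrH+:5]<-1<-2<-3<-4<-5(<-[c]6([c]1([c]4(C)[c-]3([c]62C)C)C)C)[O:4]CC[NH:7]5C>>CCSc1ccc(-c2ccccn2)c2c1[C@H:1]([OH:6])CCC2.[Ir+:5]<-1<-2<-3<-45(<-[c-]6([c]1(C)[c]2(C)[c]3([c]64C)C)C)[N:7](C)CC[O:4]5`. By the drawing, C1-H5 and O6-H7 form, and Ir5-H5 and N7-H7 break. The step is a transfer of two hydrogens, one from iridium and one from nitrogen, to a carbonyl group. We read C1 as the carbonyl carbon of a saturated ring fused to a benzene ring, and that benzene ring carries an ethylthio group and a pyridyl group. Geometries and energies rest on a neural network potential, OrbMol v2. Now we look at the metal. At the start Ir5 holds pentamethylcyclopentadienyl and an amino alkoxide. The charges drawn on the metal and on its ring cancel, and the complex is neutral. The two molecules form one complex at the start and at the end. The aromatic ring on C1 faces the ring ligand of Ir5, and the opposite arrangement was not computed.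

The forecaster saw the drawing, the kind of step, the method and a note on the starting form, but no number. It took the start for a hydrogen-bonded pair of H7 on the amine N7 and the carbonyl O6, and it pictured a concerted, asynchronous outer-sphere transfer in which the hydride H5 moved ahead and the proton followed once O6 turned strongly basic under attack at C1. It reasoned that the methylated ring made the metal electron-rich and the hydride strongly donating, while the alkoxide arm pushed further density onto iridium and later stabilised the amido product, and these effects argued for a low barrier. The ethylthio group, it judged, made C1 more electrophilic but added some crowding, for a small net effect, while the remote pyridyl group helped a little and a weak attractive contact joined the aromatic ring to the methylated ring. It expected a mildly uphill step, with aryl conjugation lost and a strong iridium-hydride bond traded for an unsaturated amido centre, much of this repaid by the new bonds to H5 and H7 and the retained alcohol contact. It reasoned that an endothermic step of that kind implied a somewhat late saddle point, with Ir5-H5 stretched only a little.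

Now we open the calculation. OrbMol v2 aims to copy ωB97M-V/def2-TZVPD; a small network taught at that level on like steps corrected its electronic energies. The electronic energies include no zero-point energy, while a hydrogen moves in this step. Barriers are counted from the starting minimum, in gas-phase electronic energy. From there we read a climb of 22.6 kcal/mol to the saddle point. The start is one located arrangement of the partners, in one conformer, which need not be the lowest. On the barrier the forecaster named 10.0 kcal/mol, which is 12.6 kcal/mol too low. The end lies 8.2 kcal/mol above the start, and that leaves an activation barrier of 14.4 kcal/mol for the way back. The guess of 4.0 kcal/mol for the end minus the start lay 4.2 kcal/mol too low.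

Where do the hydrogens stand at the top of the climb? At the transition state the hydride lies nearer to carbon than to the metal but still bridges both, and the proton is on the move. At the transition state C1-H5 is 1.20 Å, after the step 1.10 Å. The forecast of 1.55 Å for C1-H5 in the transition structure was 0.35 Å too long. Before the step Ir5-H5 is 1.58 Å, at the transition state 2.01 Å. The guess for Ir5-H5 in the transition structure, 1.72 Å, came out 0.29 Å too short. At the saddle point the angle Ir5-H5-C1 comes to 154°. N7-H7 goes from 1.02 Å before the step to 1.15 Å at the saddle. The angle N7-H7-O6 is 171° at the saddle. No length is given for O6-H7 at the transition state, where the method is less sure. After the step O6-H7 reads 0.98 Å. We finish on the heavy atoms. O6-C1 is 1.33 Å in the transition state, against 1.22 Å before the step and 1.40 Å after the step. Ir5-N7 moves from 2.15 Å before the step to 2.10 Å in the transition state and to 1.97 Å after the step. Ir5-O4 is 2.08 Å before the step, 2.00 Å in the transition structure and 1.97 Å after the step.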